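Start with the drawing: `COC(OC)[N:1]=[C:9]=[N:2]C.[O:5]=[CH:10][OH:7]>>COC(OC)[NH:1]/[C:9](=[N:2]/C)[O:5][CH:10]=[O:7]`. C9 sits between N1 and N2, double-bonded to both. N2 carries a methyl group. N1 carries a carbon with two methoxy groups and one hydrogen. C10 bears one hydrogen, a doubly bonded O5, and O7, which holds H7.

As drawn, from left to right, this step is an addition of a carboxylic acid to a carbodiimide over a ring of six, giving the O-acylisourea. Partner A is `C[N:2]=[C:9]=[N:1]C(OC)OC`, which bears N1, N2 and C9, and partner B is `[O:5]=[CH:10][OH:7]`, which bears H7, O5, O7 and C10.

Reading across the arrow, H7 leaves O7 and ends on N1, and O5 ends on C9. So N1-H7 forms, C9-O5 forms and O7-H7 breaks: two bonds form, one breaks. In the same step, C10-O7 rises to a double bond, O5-C10 drops to a single bond and N1-C9 drops to a single bond. N2-C9 is drawn double on both sides.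

Several things stay open from the drawing alone. H7 has to travel from O7 to N1, and O5 has to reach C9: do those events run as one stage, or is there a stopping point in between? If one stage, which bond gets going and which trails? And which partner pays for the reshaping?

The path has a single stage. Now the geometry of the crossing point. The optimised saddle point has lengths of 1.14 Å for N1-H7 and 2.09 Å for C9-O5 and 1.39 Å for O7-H7 at the transition state. To read those lengths, set them beside the ends of the path, with an O7-H7 distance of 1.00 Å at the reactant end of the path, an N1-H7 distance of 1.02 Å at the product end of the path and a C9-O5 distance of 1.43 Å.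

How far has each bond come? The bond orders are of Wiberg's kind, in the IAO basis, at B3LYP-D3(BJ)/def2-SVP. O7-H7 has covered 65% of the way to its product bond order at the transition state, and N1-H7 has covered 64% of the way to its product bond order. For the two bonds at H7, along the path O7-H7 and N1-H7 change together. The oxygen-carbon contact is a separate matter: C9-O5 has covered 27% of the way to its product bond order at the transition state. As for the sequence, along the path O7-H7 changes before C9-O5, and along the path C9-O5 lags behind N1-H7. The three forming and breaking bonds have made 52% of their change in bond order on average at the transition state, and the saddle point is central.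

Which bond carries the motion across the saddle? The structure has a single imaginary frequency of 471i cm-1. Of the stretching of the three forming and breaking bonds in the imaginary mode, O7-H7 makes up 55%.

Which pairing of frontier orbitals is the closer one? The gap from the HOMO of partner A to the LUMO of partner B at B3LYP-D3(BJ)/def2-SVP, 6.9 eV, is smaller than the gap from the HOMO of partner B to the LUMO of partner A at B3LYP-D3(BJ)/def2-SVP, 8.6 eV.

Next, the price of reshaping. Here the level is B3LYP-D3(BJ)/def2-TZVP//B3LYP-D3(BJ)/def2-SVP in the gas phase, energies are told in electronic energy and a barrier is measured from the separated molecules, save where something else is named. Bending each partner into its saddle-point shape costs energy. Which partner pays for it? The electronic distortion energy of partner A at B3LYP-D3(BJ)/def2-SVP in the gas phase, 15.2 kcal/mol, is smaller than that of partner B, 45.8 kcal/mol. The pull between the bent partners comes out as an electronic interaction energy of -59.4 kcal/mol between the two distorted partners at the transition state at B3LYP-D3(BJ)/def2-SVP in the gas phase.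

How high is the barrier, then? In the calculation, on the geometries optimised at B3LYP-D3(BJ)/def2-SVP, the saddle point's and those of the minima on both sides, the barrier in electronic energy above the separated molecules in the gas phase comes to 7.6 kcal/mol at B3LYP/6-31G(d), 9.0 kcal/mol at M06-2X/def2-TZVP, 8.9 kcal/mol at ωB97X-D/def2-TZVP and 6.6 kcal/mol at B3LYP-D3(BJ)/def2-TZVP. Where does the step end? The calculation arrives at a reaction energy that comes to -12.5 kcal/mol between the separate, relaxed molecules of the two sides, in electronic energy at B3LYP-D3(BJ)/def2-TZVP//B3LYP-D3(BJ)/def2-SVP in the gas phase.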